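The first thought on seeing these two molecules is a ring of five atoms closing between them: `CC[C:9](C)=[N+:8]=[N-:6].C[C:7]#[C:5]c1ncco1>>CC[C@@:9]1(C)[N:8]=[N:6][C:5](c2ncco2)=[C:7]1C`. The step drawn here, read from left to right, is a 1,3-dipolar cycloaddition of a diazo compound to an alkyne. Partner A is `CC[C:9](C)=[N+:8]=[N-:6]`, which bears N6, N8 and C9, and partner B is `C[C:7]#[C:5]c1ncco1`, which bears C5 and C7.

Read off the drawing, C9 of partner A carries a methyl group and an ethyl group, and N6 is its terminal nitrogen. Partner B is an internal alkyne: C7 bears a methyl group and C5 bears the oxazolyl ring. Two bonds form, C9-C7 and N6-C5. In the drawing, C9-N8 drops to a single bond and C7-C5 goes from a triple to a double bond. C9 ends up as a ring carbon with four carbon or nitrogen neighbours and no hydrogen.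

The forecaster reasoned that the two alkyl groups would make C9 electron-rich and strongly nucleophilic. It judged the oxazolyl ring to be a modestly electron-withdrawing group on C5. The forecaster inferred that C9 would lead the attack on C7, and that N6 would close onto C5 behind it. The C9-C7 distance at the transition state should then be the shorter of the two, and the N6-C5 distance should stay clearly longer. The forecaster argued that a strongly exothermic step should have an early transition state with both forming bonds long. A strong nucleophile meeting an alkyne activated only modestly should face a barrier somewhat above that of the simplest diazoalkane additions. The methyl group on C7 was thought to add some cost. The forecaster expected the barrier to stay below those of unactivated alkynes.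

Now the calculation, beginning with the two new bonds at the saddle point. The optimised structure has C9-C7 at 2.26 Å at the transition state. The forecast of 2.22 Å for C9-C7 is 0.04 Å shorter than the calculated value and counts as a hit. At the ring's other closing point the structure has N6-C5 at 2.38 Å. The forecast of 2.58 Å for N6-C5 is 0.20 Å longer than the calculated value. For a yardstick, the calculation has C9-C7 at 1.51 Å at the product end of the path and N6-C5 at 1.43 Å. As for the route between the two ends, the path runs in one stage. On the orbitals of the two partners, the gap from the HOMO of partner A to the LUMO of partner B at B3LYP-D3(BJ)/def2-SVP, 4.3 eV, is smaller than the gap from the HOMO of partner B to the LUMO of partner A at B3LYP-D3(BJ)/def2-SVP, 5.4 eV.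

How much of each bond is there at the saddle point? By bond order is meant the Wiberg bond order in the IAO basis, by charge the IAO charge, at B3LYP-D3(BJ)/def2-SVP. The saddle point carries a C9-C7 bond order of 0.29 at the transition state and an N6-C5 bond order of 0.21. The bonds already present in the partners stand at a C9-N8 bond order of 1.27, a C7-C5 bond order of 2.43 and an N8-N6 bond order of 2.30. C9-C7 stands at 30% of its change in bond order, and N6-C5 stands at 19% of its change in bond order. The two forming bonds have made 24% of their change in bond order on average. As to the look of the saddle point, the blind forecast that the transition state would be early holds: the saddle point is early.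

That leaves the energy. What follows is electronic energy at ωB97M-V/def2-TZVP on geometries from B3LYP-D3(BJ)/def2-SVP in the gas phase, with each barrier counted from the complex of the two partners, wherever nothing else is named. From start to finish the calculation has a reaction energy that comes to -57.5 kcal/mol in electronic energy between the minima at the two ends of the path at ωB97M-V/def2-TZVP//B3LYP-D3(BJ)/def2-SVP in the gas phase. Anyone choosing a solvent will ask about the medium next. At B3LYP-D3(BJ)/def2-SVP, in electronic energy, a conductor-like polarizable continuum model of acetonitrile in place of the gas phase lowers the barrier, counted from the complex of the two partners, by 1.5 kcal/mol. With a second model, at B3LYP-D3(BJ)/def2-SVP, in electronic energy, the SMD (solvation model based on density) continuum model of acetonitrile in place of the gas phase moves the barrier, counted from the complex of the two partners, by 0.9 kcal/mol: the two values count as about the same. Now back to the climb itself, read on one set of structures. Level after level on the same structures (the saddle point and the minima on both sides, from B3LYP-D3(BJ)/def2-SVP), the barrier in electronic energy above the complex of the two partners in the gas phase reads 16.7 kcal/mol at B3LYP-D3(BJ)/def2-SVP, 15.3 kcal/mol at B3LYP-D3(BJ)/6-31G(d), 15.1 kcal/mol at PBE0-D3(BJ)/def2-TZVP, 17.8 kcal/mol at ωB97X-D/6-311+G(d,p) and 17.0 kcal/mol at ωB97M-V/def2-TZVP. The blind forecast of 14.0 kcal/mol for the barrier in electronic energy above the complex of the two partners at ωB97M-V/def2-TZVP//B3LYP-D3(BJ)/def2-SVP in the gas phase lies 3.0 kcal/mol under the calculated value.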